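`CC[C:5](C)=[N+:3]=[N-:9].C[CH:4]=[CH2:7]`

C5-C4 and N9-C7 are the two bonds to form in `CC[C:5](C)=[N+:3]=[N-:9].C[CH:4]=[CH2:7]>>CC[C@:5]1(C)[N:3]=[N:9][CH2:7][C@H:4]1C`.

As drawn, from left to right, this step is a 1,3-dipolar cycloaddition of a diazo compound to an alkene.

What are the two molecules on the left? `CC[C:5](C)=[N+:3]=[N-:9]` is the diazo compound: C5 carries a methyl group, an ethyl group and a double bond to N3. N3 bears the positive formal charge, and N9, at the end of the chain, bears the negative one. `[CH2:7]=[CH:4]C` is propene: C4 carries a methyl group and a hydrogen, and C7 is the methylene end.

Which double bonds are gone on the right? C5-N3 drops to a single bond, and C4-C7 drops to a single bond.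

What stands on the right? One neutral molecule, `CC[C@:5]1(C)[N:3]=[N:9][CH2:7][C@H:4]1C`, with a ring of five atoms in the order C5, N3, N9, C7, C4 and a double bond between N3 and N9. C5, with its methyl and ethyl groups, and C4, with its methyl group, are stereocentres as drawn.

Electronic energies in the gas phase are used throughout; only the level of the energy changes: the geometries are those of B3LYP-D3(BJ)/def2-SVP; by reaction energy is meant the difference between the separate, relaxed molecules of the two sides.

From M06-2X/def2-TZVP to ωB97M-V/def2-TZVP this step's reaction energy goes from -37.7 kcal/mol to -41.5 kcal/mol, a shift of -3.8 kcal/mol.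

In this class, with 719 steps counted, shifts run from -4.9 kcal/mol to -3.6 kcal/mol in eight cases of ten, with a median of -4.3 kcal/mol; among those counted, this step lies inside that span.

With a further step of this class in hand, take 4.3 kcal/mol off its reaction energy at M06-2X/def2-TZVP to estimate the one at ωB97M-V/def2-TZVP, usually to within 0.7 kcal/mol, that span's farthest reach from its median; that margin is on the change of level alone.

Applied to this step, the rule turns -37.7 kcal/mol into -42.0 kcal/mol (less 4.3 kcal/mol); the value computed at ωB97M-V/def2-TZVP is -41.5 kcal/mol; the difference, 0.5 kcal/mol, is inside the margin.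

How often such an estimate holds was counted on some computed cases of the class; for further cases it may hold less often.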